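`Clc1cccc([C:8]([CH:9]=[C:1]=[O:5])=[O:3])c1.C[C:7]#[C:10]C`

Start with what sits on the reacting atoms, as you would at the board. C8 is a carbonyl carbon bonded to O3, and it carries a chlorophenyl ring. Its neighbour C9 carries one hydrogen and leads to C1, the central carbon of a ketene that ends in O5. In the other partner, C7 and C10 share a triple bond, and each carries a methyl group. Here is the step as drawn: `Clc1cccc([C:8]([CH:9]=[C:1]=[O:5])=[O:3])c1.C[C:7]#[C:10]C>>C[c:7]1[o:3][c:8](-c2cccc(Cl)c2)[cH:9][c:1](=[O:5])[c:10]1C`. The step drawn here, read from left to right, is a [4+2] cycloaddition of an alpha-oxoketene with an alkyne to a 4H-pyran-4-one. Two bonds form, O3-C7 and C1-C10. The product holds a six-membered ring with one oxygen in it.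

What should the climb cost? The forecaster reasoned that C1 was the most electrophilic site. It thought the methyl groups made the alkyne electron rich, and it judged that this suited the ketene. It argued that an internal alkyne would be a poorer partner than an alkene. And what should the reaction release? The forecaster reasoned that two pi bonds were traded for two sigma bonds. It expected the conjugated ring of the product to add to that gain.

Now you need a convention. Unless something else is named, an energy here is an electronic energy at ωB97M-V/def2-TZVP on geometries from B3LYP-D3(BJ)/def2-SVP in the gas phase, and a barrier is counted from the separated molecules. On that footing the saddle point stands at a 20.6 kcal/mol barrier in electronic energy above the separated molecules at ωB97M-V/def2-TZVP//B3LYP-D3(BJ)/def2-SVP in the gas phase. The blind forecast of 24.0 kcal/mol for the barrier in electronic energy above the separated molecules at ωB97M-V/def2-TZVP//B3LYP-D3(BJ)/def2-SVP in the gas phase came out 3.4 kcal/mol too high.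

Let us walk through the kinds of energy. Take zero-point energy: the calculation reaches a 21.8 kcal/mol barrier in electronic energy with zero-point energy above the separated molecules at ωB97M-V/def2-TZVP//B3LYP-D3(BJ)/def2-SVP in the gas phase. Enthalpy brings a 21.1 kcal/mol barrier in enthalpy above the separated molecules at ωB97M-V/def2-TZVP//B3LYP-D3(BJ)/def2-SVP in the gas phase. The harmonic free energy brings a 34.8 kcal/mol barrier in free energy (harmonic, 1 atm) above the separated molecules at ωB97M-V/def2-TZVP//B3LYP-D3(BJ)/def2-SVP in the gas phase. What about the soft vibrations? In the treatment of low modes after Grimme, each vibration's entropy lies between that of a harmonic oscillator and that of a free rotor, the softer vibrations sitting closer to the rotor, while zero-point energy and enthalpy stay harmonic. That treatment yields a 34.7 kcal/mol barrier in free energy (low modes after Grimme, 1 atm) above the separated molecules at ωB97M-V/def2-TZVP//B3LYP-D3(BJ)/def2-SVP in the gas phase. The change of standard state leaves you with a 32.8 kcal/mol barrier in free energy (low modes after Grimme, 1 M) above the separated molecules at ωB97M-V/def2-TZVP//B3LYP-D3(BJ)/def2-SVP in the gas phase.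

From where do you count? The two partners also form a complex at the reactant end of the path. Starting there, you get a 26.0 kcal/mol barrier in electronic energy above the complex of the two partners at ωB97M-V/def2-TZVP//B3LYP-D3(BJ)/def2-SVP in the gas phase. How far apart do the two zeros lie? Counted from the complex of the two partners the barrier in electronic energy at B3LYP-D3(BJ)/def2-SVP in the gas phase is 7.5 kcal/mol higher than counted from the separated molecules. One caution: in a basis of this size each partner borrows the other's basis functions once the two are close, which lowers the complex and the transition state by a few kcal/mol against the separated molecules (basis-set superposition).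

Where does the step lead? The path ends with a -49.9 kcal/mol reaction energy in electronic energy between the minima at the two ends of the path at ωB97M-V/def2-TZVP//B3LYP-D3(BJ)/def2-SVP in the gas phase. The geometry level has a -53.7 kcal/mol reaction energy in electronic energy between the minima at the two ends of the path at B3LYP-D3(BJ)/def2-SVP in the gas phase. The relaxed molecules give a -55.4 kcal/mol reaction energy in electronic energy between the separate, relaxed molecules of the two sides at ωB97M-V/def2-TZVP//B3LYP-D3(BJ)/def2-SVP in the gas phase. The blind forecast of -58.0 kcal/mol for the reaction energy in electronic energy between the separate, relaxed molecules of the two sides at ωB97M-V/def2-TZVP//B3LYP-D3(BJ)/def2-SVP in the gas phase came out 2.6 kcal/mol too low.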